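Two bonds have to change in `C[S@@H+:1][Si-:8](c1cc(F)cc(F)c1)c1cc(F)cc(F)c1>>C[S:1][SiH:8](c1cc(F)cc(F)c1)c1cc(F)cc(F)c1`: Si8-H1 forms and S1-H1 breaks.

As drawn, from left to right, this step is a shift of a hydrogen from sulfur to silicon in the Lewis adduct of a silylene with a single thiol molecule, the second half of the insertion into the S-H bond, computed in the gas phase.

What stands on the left? One molecule carrying two formal charges of opposite sign, positive on S1 and negative on Si8. Its sulfur is bonded to three atoms, H1 among them, and its silicon bears no hydrogen. The drawing also specifies a configuration at S1, which is a stereocentre in this structure.

What stands on the right? One neutral molecule, a silane with a sulfur substituent and with no formal charge on any atom. The two sides are isomers, built from the same atoms.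

What do the reacting atoms have on the product side? With S1-H1 gone, S1 has two bonds; with Si8-H1 new, Si8 has four bonds, one of them to its own hydrogen. The right-hand structure has no stereocentre.

What else sits at these atoms? S1 bears a methyl group. Si8 bears two identical aryl rings, and each is a phenyl ring with fluorine atoms at both positions meta to the carbon attached to silicon. Four fluorine atoms stand on the two rings.

Geometries, harmonic frequencies and energies are all computed at B3LYP-D3(BJ)/def2-SVP in the gas phase; for both reaction energies the reactant side's energy is taken off the product side's: a difference between the reactant and the product, each at its lowest located minimum; the class is one in which one molecule becomes another. For this step the calculation gives a reaction energy of -45.8 kcal/mol in electronic energy and of -45.4 kcal/mol with zero-point energy: its correction is +0.4 kcal/mol. The correction is a change in zero-point energy, the energy that every vibration keeps even at absolute zero: no molecule is gained or lost here, so the correction reflects stiffer or softer vibrations, not more or fewer of them. Leaving the class aside and counting all 17,607 computed steps in which one molecule becomes another, none larger than 26 non-hydrogen atoms, the correction has a median of 0.0 kcal/mol, and four in five lie between -0.9 kcal/mol and +1.9 kcal/mol; a step of an unknown class can go by the rule by the count of molecules: its electronic reaction energy alone, with a margin of 1.9 kcal/mol. The 141 steps counted for this class have their median correction at +0.8 kcal/mol, and four in five of the corrections lie between +0.7 kcal/mol and +1.0 kcal/mol; the step told here stands under that range. With the class known, add 0.8 kcal/mol to a further step's electronic reaction energy to get the one with zero-point energy, with a margin of 0.2 kcal/mol, and at least four in five of the counted corrections lie that near the median; both margins are on the correction between the two kinds of energy, neither on the level's own error. This step by the count of molecules: -45.8 kcal/mol unchanged, against -45.4 kcal/mol from the calculation, a gap of 0.4 kcal/mol, inside the count's margin of 1.9 kcal/mol. The class's rule, worked likewise: -45.8 kcal/mol plus 0.8 kcal/mol gives -45.0 kcal/mol, and that lies 0.4 kcal/mol from the computed -45.4 kcal/mol, outside the class's margin of 0.2 kcal/mol; on this step neither rule is the closer.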